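`N[C:5](N[N:1](N)[CH:3]=O)=[O:8]`

Student: How high is the barrier of this rearrangement, and how does the number move when the level of theory changes?

Tutor: Start with the bonds. N1-C5 forms and C3-O8 forms, while N1-C3 breaks. Now read these off the structures. In the reactant `N[C:5](N[N:1](N)[CH:3]=O)=[O:8]`, N1 carries an amino group and the formyl carbon C3, and a nitrogen bearing one hydrogen links N1 to the carbonyl carbon C5, whose double-bonded oxygen is O8. In the product `N[C:5]1([O:8][CH:3]=O)N[N:1]1N`, the formyl group has left N1 and hangs on O8, so it has become a formate ester. C5-O8 drops to a single bond. N1 is now joined to C5, and with the linking nitrogen these atoms make a three-membered ring in the product. C5 keeps its own amino group throughout.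

At the saddle point the reacting atoms N1, C3, O8 and C5 form a ring of four atoms. The whole reaction reads `N[C:5](N[N:1](N)[CH:3]=O)=[O:8]>>N[C:5]1([O:8][CH:3]=O)N[N:1]1N`.

Here the structures stop speaking and an energy is needed. One convention, stated once: unless something else is named, an energy here is an electronic energy at B3LYP-D3(BJ)/def2-SVP in the gas phase, and a barrier is counted from the minimum at the reactant end of the path. The saddle point and the minima on both sides of it were optimised at that level, and every other level is a single point on those structures.

How high is the climb at the geometry's own level? The calculation finds a 73.1 kcal/mol barrier in electronic energy above the minimum at the reactant end of the path at B3LYP-D3(BJ)/def2-SVP in the gas phase. Where does the product lie? The same level gives a reaction energy of 44.5 kcal/mol in electronic energy between the minima at the two ends of the path at B3LYP-D3(BJ)/def2-SVP in the gas phase.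

Next, what happens when the dispersion correction is left off? The result is a 73.1 kcal/mol barrier in electronic energy above the minimum at the reactant end of the path at B3LYP/def2-SVP//B3LYP-D3(BJ)/def2-SVP in the gas phase. Set against the starting level, going from B3LYP-D3(BJ)/def2-SVP to B3LYP/def2-SVP//B3LYP-D3(BJ)/def2-SVP, in electronic energy in the gas phase, moves the barrier, counted from the minimum at the reactant end of the path, by 0.0 kcal/mol, which counts as about the same. For the two ends of the path this level has a reaction energy of 44.1 kcal/mol in electronic energy between the minima at the two ends of the path at B3LYP/def2-SVP//B3LYP-D3(BJ)/def2-SVP in the gas phase.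

Then comes the third level. What does it make of the same saddle point? It yields a 67.9 kcal/mol barrier in electronic energy above the minimum at the reactant end of the path at M06-2X/def2-TZVP//B3LYP-D3(BJ)/def2-SVP in the gas phase. The product end comes out with a reaction energy of 37.1 kcal/mol in electronic energy between the minima at the two ends of the path at M06-2X/def2-TZVP//B3LYP-D3(BJ)/def2-SVP in the gas phase. As for the shift you asked about, going from B3LYP-D3(BJ)/def2-SVP to M06-2X/def2-TZVP//B3LYP-D3(BJ)/def2-SVP, in electronic energy in the gas phase, lowers the barrier, counted from the minimum at the reactant end of the path, by 5.2 kcal/mol.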